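Look first at what is drawn. One partner is `C[CH:4]=O`: its carbon C4 carries a methyl group, a doubly bonded oxygen and the hydrogen H4. The other is `[CH2:3]=[CH:1]N(C)C`: C1 bears the dimethylamino group and is doubly bonded to the methylene end C3. The product is `C[C:4](=O)[CH2:3][CH2:1]N(C)C`. What has to happen? C3-C4 forms, C1-H4 forms, C4-H4 breaks, and C1-C3 drops to a single bond. At the transition state the reacting atoms C1, C3, C4 and H4 make up a ring of four atoms.

What would you expect from these drawings alone? The forecaster reasoned that the amino group makes C3 the attacking end and that the oxygen makes C4 the end that is attacked. It expected the carbon-carbon bond to be made ahead of any movement of H4. The forecaster pictured charge gathering on the oxygen, which should push H4 off C4 as a hydride toward C1. The forecaster inferred that the path would run in two stages within one barrier, addition and then the shift of the hydrogen, and that the transition state would be late. Within the shift itself it thought that the oxygen lone pairs would loosen C4-H4 ahead of the making of C1-H4. For the height, the forecaster argued that the missing solvent and the four-centre migration should cost energy, while it thought that the partners' readiness to react would keep the cost in bounds.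

Now walk along the computed path. Two conventions before we set off. For the energies, barriers are counted from the complex of the two partners; unless something else is named they are given in electronic energy, in the gas phase, at B3LYP-D3(BJ)/def2-SVP. For the bonds, by bond order is meant the Wiberg bond order in the IAO basis, by charge the IAO charge.

Where do the atoms stand at the reactant end? Keep your eye on the distance from C3 to C4 and on where H4 sits: 2% into the stretch of the path in which the bonds change, the electronic energy at B3LYP-D3(BJ)/def2-SVP in the gas phase stands at 13.7 kcal/mol above the complex of the two partners; C1-H4 is 2.38 Å long (bond order 0.00), C3-C4 is 2.28 Å long (0.16), C4-H4 is 1.12 Å long (0.89).

Which bond moves off from there? In the calculation, along the path C3-C4 changes before C4-H4. The same question can be put for the hydrogen's new bond, and here along the path C3-C4 changes before C1-H4. And the two bonds to H4, set against each other? The blind forecast that C4-H4 would change before C1-H4 along the path does not hold: along the path C4-H4 and C1-H4 change together.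

How many stages does that make? The forecast that the path would run in two stages does not hold: the path has a single stage.

Where is the top? According to the calculation, the transition state lies at 71% of the stretch of the path in which the bonds change. As for the character of that saddle point, the blind forecast that the transition state would be late does not hold: judged by how far the bond changes have come, the transition state is central.

How high is it? The path's own level yields a barrier of 41.6 kcal/mol in electronic energy above the complex of the two partners at B3LYP-D3(BJ)/def2-SVP in the gas phase. A single-point energy on the same geometry gives a barrier of 43.3 kcal/mol in electronic energy above the complex of the two partners at ωB97M-V/def2-TZVP//B3LYP-D3(BJ)/def2-SVP in the gas phase. On the height, then: the blind forecast of 33.0 kcal/mol for the barrier in electronic energy above the complex of the two partners at B3LYP-D3(BJ)/def2-SVP in the gas phase came out 8.6 kcal/mol too low.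

Finally go to the product end and check where H4 has arrived and what the carbon-carbon bond looks like: 99% into the stretch of the path in which the bonds change, the electronic energy at B3LYP-D3(BJ)/def2-SVP in the gas phase stands at 9.9 kcal/mol above the complex of the two partners; C1-H4 is 1.15 Å long (bond order 0.85), C3-C4 is 1.54 Å long (0.95), C4-H4 is 1.89 Å long (0.05).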